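Start at the reactant end of the path, with the small ring closed. The reaction as drawn is `c1coc([C@@H:8]2[N:1]=[CH:4][CH2:7]2)n1>>c1coc(/[CH:8]=[N:1]\[CH:4]=[CH2:7])n1`. As drawn, from left to right, this step is a four-electron ring opening of a 1-azetine.

On the left stands a ring of four atoms: N1, C4, C7 and C8. N1 and C4 share the double bond, C7 is the ring's methylene carbon, and C8 carries one hydrogen and the oxazole ring. On the right the small ring has gone and an open chain stands in its place, running from C8 through N1 and C4 to C7. Count the atoms on both sides and nothing is gained or lost: one molecule rearranges, with no partner.

Four bonds change. C7-C8 breaks, and it is the one bond that is lost. N1-C8 rises to a double bond. C4-N1 drops to a single bond. C7-C4 rises to a double bond. The two bonds at C4 trade their orders, and so do the two bonds at N1. C7 and C8, neighbours in the ring, stand at opposite ends of the chain on the right. C8 keeps its hydrogen and its oxazole ring on both sides of the arrow, and C7 keeps its two hydrogens. The atoms of the oxazole ring take no part in the drawn change.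

The bond to watch along the path is C7-C8, the one that breaks. For the numbers that come, the level is B3LYP-D3(BJ)/def2-SVP in the gas phase and the energies are given in electronic energy, unless something else is named; a barrier is counted from the minimum at the reactant end of the path. The bond orders are of Wiberg's kind, in the IAO basis.

Take C7-C8 on the way up: at 24% of the stretch of the path in which the bonds change the electronic energy at B3LYP-D3(BJ)/def2-SVP in the gas phase is 25.0 kcal/mol above the minimum at the reactant end of the path, with C7-C8 at 1.95 Å (bond order 0.79).

Where does the transition state lie? The transition state comes at 45% of the stretch of the path in which the bonds change, and judged by how far the bond changes have come, the transition state is central.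

How high is that climb? The climb comes out as a barrier in electronic energy above the minimum at the reactant end of the path at B3LYP-D3(BJ)/def2-SVP in the gas phase that comes to 32.8 kcal/mol. Set beside it is a barrier in electronic energy above the minimum at the reactant end of the path at ωB97M-V/def2-TZVP//B3LYP-D3(BJ)/def2-SVP in the gas phase that comes to 37.5 kcal/mol.

How many stages does the path run through? The path runs in one stage.

Where along the path does the breaking bond reach the midpoint of its change? C7-C8 is half changed at 47% of the stretch of the path in which the bonds change.

Stay with C7-C8, the bond that breaks: at 97% of the stretch of the path in which the bonds change the electronic energy at B3LYP-D3(BJ)/def2-SVP in the gas phase is 7.9 kcal/mol above the minimum at the reactant end of the path, with C7-C8 at 2.59 Å (bond order 0.10).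

The point at 97% of that stretch is not the path's end: its energy stands 15.1 kcal/mol above the minimum at the product end of the path. For the step as drawn, the calculation gives a reaction energy in electronic energy between the minima at the two ends of the path at B3LYP-D3(BJ)/def2-SVP in the gas phase that comes to -7.2 kcal/mol.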